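`N[C:3](=O)[N@H+:7](N)[O-:4]`

How far does the barrier of this step move between the two calculations, and what do I allow for on a next step like it?

Let us take it from the drawing, where an amino group and a carbonyl oxygen sit on C3, and an amino group and a hydrogen sit on N7: `N[C:3](=O)[N@H+:7](N)[O-:4]>>N[C:3](=O)[O:4][NH:7]N`. What changes in this step is this: a carbon-oxygen bond forms and a carbon-nitrogen bond breaks; the class of this step holds steps that start from one molecule, taken from a public data set and computed anew, that share one pattern of such changes with it. In the steps of one class the same bonds change and the same ones share an atom; the members have at most 10 non-hydrogen atoms.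

The reactant is one small molecule with its two formal charges on neighbouring atoms: N7 carries the plus charge and O4 the minus charge. N7 has four neighbours, namely C3, O4, the amino nitrogen and the hydrogen, while O4 is bonded to N7 alone. In this step C3-O4 forms and N7-C3 breaks. At the saddle point the reacting atoms C3, O4 and N7 form a ring of three atoms. The product is a neutral molecule in which the carbonyl group bears O4 in place of N7; O4 now bridges C3 and N7, and N7, now uncharged, bears O4, its hydrogen and its amino group.

The geometries come from B3LYP-D3(BJ)/def2-SVP; the barriers, electronic energies in the gas phase, count from the minimum at the reactant end of the path. The barrier of this step: 18.1 kcal/mol at B3LYP-D3(BJ)/def2-SVP; 16.3 kcal/mol at ωB97M-V/def2-TZVP; the move, -1.8 kcal/mol. In its class, 145 steps computed alike, the same change comes to +0.6 kcal/mol in the median and to between -2.4 kcal/mol and +2.8 kcal/mol in eight of ten: this step lies inside that span. A median move of +0.6 kcal/mol is less than the scatter around it: the allowance counts for more than the median; take the barrier at B3LYP-D3(BJ)/def2-SVP of a next step computed alike and add the median of its class; the barrier at ωB97M-V/def2-TZVP should lie within 3.0 kcal/mol of that: of the steps counted, eight of ten or more bear that out. Left as it stands, this step's 18.1 kcal/mol at B3LYP-D3(BJ)/def2-SVP lies 1.8 kcal/mol from its barrier at ωB97M-V/def2-TZVP; once the median is added the distance is 2.4 kcal/mol (the sum: 18.7 kcal/mol): within the allowance; on this step the median added makes the miss larger, not smaller. This step is itself among the 145 steps counted.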